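Start with the groups at the reacting atoms, from the drawing: `C=CC[N+:5](=[CH2:1])[O-:8].N#CC[CH:6]=[CH2:3]>>C=CC[N:5]1[CH2:1][C@@H:6](CC#N)[CH2:3][O:8]1`. The nitrone carries an allyl group on N5, which bears the positive charge. N5 is doubly bonded to the methylene carbon C1 and singly bonded to O8, which bears the negative charge. The alkene has a cyanomethyl group on C6, and its other carbon, C3, is a methylene end with two hydrogens. As drawn, from left to right, this step is a 1,3-dipolar cycloaddition of a nitrone to an alkene. Two bonds form: C1-C6 joins the nitrone's carbon to the substituted alkene carbon, and O8-C3 joins its oxygen to the methylene end. C1-N5 drops to a single bond, and C6-C3 drops to a single bond. The product is a five-membered ring of N5, C1, C6, C3 and O8, in that order around the ring, and it carries no formal charges. C6 is a stereocentre in the product, its four substituents being the cyanomethyl group, one hydrogen, C1 and C3. Nothing was optimised in a solvent model: the gas-phase geometries are kept, and the energy in such a model is computed on them as they are; as its zero a barrier has the separated molecules; one level serves throughout, B3LYP-D3(BJ)/def2-SVP, and the energies are electronic. This step's barrier stands at 6.9 kcal/mol in the gas phase and at 8.6 kcal/mol in a conductor-like polarizable continuum model of toluene, and the shift is +1.7 kcal/mol. Across the 489 steps counted in this class, the shift of the barrier has +1.6 kcal/mol as its median and +0.9 kcal/mol to +2.4 kcal/mol as the span of eight in ten; this step, itself counted, lies within that span. Where a further step of this class comes in, add 1.6 kcal/mol to its barrier in the gas phase to estimate the one in the conductor-like model of toluene, the margin being 0.8 kcal/mol, the span's greatest distance from the median; that margin is on the change of medium alone. Taking this step as the case, 6.9 kcal/mol plus 1.6 kcal/mol is 8.5 kcal/mol, while the conductor-like model of toluene gives 8.6 kcal/mol, so that 0.1 kcal/mol lies between the two, inside the margin; without the 1.6 kcal/mol of the rule the gap is 1.7 kcal/mol.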